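`c1ccc(O[C:1]2=[CH:8][C:2](=[O:3])[C:10](=[O:5])[O:9]2)cc1>>c1ccc(O[C:1]([CH:8]=[C:2]=[O:3])=[O:9])cc1.[C-:10]#[O+:5]`

`FC(F)[C:1]1=[CH:8][C:2](=[O:3])[C:10](=[O:5])[O:9]1>>FC(F)[C:1]([CH:8]=[C:2]=[O:3])=[O:9].[C-:10]#[O+:5]`

The two reactions shown share their class: either one, taken from left to right as drawn, is a loss of carbon monoxide from a furan-2,3-dione to an alpha-oxoketene.

The single change between the two structures is the group on C1: a phenoxy group, attached through its oxygen, in the phenoxy member, and a difluoromethyl group, attached through its carbon, in the difluoromethyl member. The left-hand side of each reaction holds one molecule, a five-membered ring running O9, C1, C8, C2, C10 and back to O9, with a carbonyl at C2 and another at C10. The right-hand side holds two molecules: carbon monoxide, made of C10 and O5, and an open-chain ketene with the atoms O3, C2, C8, C1 and O9. Two bonds are gone in both reactions, O9-C10 and C10-C2. No pair of atoms that stands apart on the left-hand side is bonded on the right-hand side. O9-C1 rises to a double bond, C2-C8 rises to a double bond, and C8-C1 drops to a single bond. C10-O5 is drawn double on the left-hand side and triple on the right-hand side. On the left-hand side the group sits on the ring carbon C1, two bonds from C10 and from C2. On the right-hand side C1 is the chain's carbonyl carbon, and the group sits there. C1 is an atom whose bonds change, and it is next to O9, one end of the broken O9-C10 bond.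

A reaction energy is, for both members, the difference between the separate, relaxed molecules of the two sides, left-hand side subtracted from right-hand side; reaction energies are ranked with their signs, the more negative being the lower, and not ranked at 1.0 kcal/mol or less apart; structures are not part of the comparison: reactants and products are those of B3LYP-D3(BJ)/def2-SVP, and so are the harmonic frequencies; the level B3LYP-D3(BJ)/def2-SVP and the gas phase are common to the four reaction energies; each free energy is that of ideal gases at 1 atm and 298.15 K; where one molecule becomes two, vibration is traded for the free motion of a further molecule, and the entropy so gained puts the reaction energy in free energy below the electronic one. In electronic energy, 9.8 kcal/mol is computed as the reaction energy of the phenoxy member, 16.5 kcal/mol as that of the difluoromethyl member; the difference comes to 6.7 kcal/mol, and the lower value belongs to the phenoxy member. The reaction energies in free energy are -5.7 kcal/mol (the phenoxy member) and 0.8 kcal/mol (the difluoromethyl member); the two differ by 6.5 kcal/mol, with the phenoxy member the lower. On paper, the difluoromethyl member's reaction forwards and the phenoxy member's backwards add up to an exchange, whose energy is the difluoromethyl member's reaction energy less the phenoxy member's. On going from electronic energy to free energy the reaction energy of the phenoxy member shifts by -15.5 kcal/mol, the one of the difluoromethyl member by -15.7 kcal/mol; that takes the difference from +6.7 kcal/mol to +6.5 kcal/mol: a change of 0.2 kcal/mol. From 281 reactions of this class 387 pairs were formed and counted: a reaction energy shifts by 15.7 kcal/mol in the median, a difference by 0.3 kcal/mol (sizes only); eight in ten differences change by 0.6 kcal/mol at most; for the 227 pairs that can be ranked in electronic energy, the ranking in free energy is the same in 219, reversed in none and too close to call in 8; the pairs counted for the class include this pair. Looking ahead to the next pair of this class, estimate the difference in free energy by the one in electronic energy; eight times out of ten the two lie within 0.6 kcal/mol; of the 227 ranked pairs the ranking survives in 219; for a single reaction energy the median shift is 15.7 kcal/mol: at least twice a difference's 0.3 kcal/mol; the 0.6 kcal/mol reflects how the differences scatter, not how accurate the harmonic treatment is. The rule, applied to this pair, misses by 0.2 kcal/mol, within the 0.6 kcal/mol allowed; the ranking is the same both times: the phenoxy member lies lower in electronic energy and in free energy.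

How often such an estimate holds was counted on some computed cases of the class; for further cases it may hold less often.

The electronic reaction energies are better taken from ωB97M-V/def2-TZVP, which on the same geometries gives +3.8 kcal/mol for the phenoxy member and +9.9 kcal/mol for the difluoromethyl member. In free energy that makes -5.8 kcal/mol for the difluoromethyl member, which is downhill, not uphill.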